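Start with the groups around the reacting atoms in `C/[N:1]=[C:9](\c1ccncc1)[N:8]=[N+:4]=[N-:5]>>C[n:1]1[c:9](-c2ccncc2)[n:8][n:4][n:5]1`. The step drawn here, read from left to right, is an azide-tetrazole ring closure. What sits on N1? You find a methyl group there, and N1 carries a double bond to C9. And on C9? Beside that double bond it bears two groups: a pyridine ring, joined through the carbon opposite its ring nitrogen, and the azide group, joined through N8. Trace that group from N8 to N4, which carries the formal positive charge, and on to N5, the end atom, which carries the formal negative charge. Which bond has to form? N1-N5 is the one new bond, and it joins the two ends of the chain N1, C9, N8, N4, N5. Your product is `C[n:1]1[n:5][n:4][n:8][c:9]1-c1ccncc1`, a five-membered ring of four nitrogens and one carbon, with the methyl group on ring atom N1 and the pyridine ring on ring atom C9; the formal charges are gone. Write the new ring with alternating bonds and N1-C9 and N8-N4 drop to single bonds, while C9-N8 rises to a double bond. Electronic energies in the gas phase, barriers from the reactant at its lowest located minimum; both levels on geometries from B3LYP-D3(BJ)/def2-SVP. 16.9 kcal/mol at M06-2X/def2-TZVP, 13.9 kcal/mol at ωB97M-V/def2-TZVP: this step's barrier moves by -3.0 kcal/mol between the two. The median move among 430 steps of its class computed alike is -3.4 kcal/mol; eight of ten moves range from -3.6 kcal/mol to -2.9 kcal/mol: this step lies inside that span. The class's median added to the barrier at M06-2X/def2-TZVP estimates the barrier at ωB97M-V/def2-TZVP for a next step computed alike, 0.5 kcal/mol being the allowance: no fewer than eight of ten counted steps lay within the allowance. Taken as it is, this step's barrier at M06-2X/def2-TZVP misses the one at ωB97M-V/def2-TZVP by 3.0 kcal/mol; with the median added it reads 13.5 kcal/mol and misses by 0.4 kcal/mol: within the allowance. The 430 steps counted include this step.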